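What happens in `O=C[C:6]#[N+:7][S-:5].CC(C)C(=O)[CH:3]=[CH2:1]>>CC(C)C(=O)[C@H:3]1[C:6](C=O)=[N:7][S:5][CH2:1]1`, and how high is the barrier of that step?

Take it bond by bond. Two bonds have to be made, C6-C3 and S5-C1. Two bonds already present change as well: C6-N7, drawn triple, drops to a double bond, and C3-C1, drawn double, drops to a single bond. Neither of those two links is lost outright, as each pair of atoms stays bonded.

Now look at what each partner brings. The left-hand partner, `O=C[C:6]#[N+:7][S-:5]`, is a short chain: C6 carries the formyl group and is triply bonded to N7, and N7 is bonded to S5. N7 is drawn with a plus charge and S5 with a minus charge. The right-hand partner, `[CH2:1]=[CH:3]C(=O)C(C)C`, has its double bond between C3 and C1: C3 carries the isopropyl ketone group, and C1 is the methylene end.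

The chain has two ends, C6 and S5, and the double bond has two carbons. The drawing pairs them this way: C6 goes to C3, the carbon with the ketone group, and S5 goes to C1, the methylene end.

Count round the product, `CC(C)C(=O)[C@@H:3]1[CH2:1][S:5][N:7]=[C:6]1C=O`: C3, C6, N7, S5, C1 and back to C3, a ring of five atoms. Three of these atoms come from the left-hand partner and two from the right-hand one. In the ring, C6 keeps the formyl group and has its double bond to N7. C3 keeps the ketone group, holds one hydrogen and is now a stereocentre. The product is drawn with no formal charges. The isopropyl group and both carbonyl groups stay as they are from one side of the reaction to the other.

In the calculation, C6-C3 and S5-C1 form in the same step, through one saddle point. That saddle point is the structure your question about the barrier concerns.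

Each number in a solvent rests on single points at the gas-phase geometries, in electronic energy at B3LYP-D3(BJ)/def2-SVP, and is set against the gas phase; the barrier is counted from the complex of the two partners; up to 0.5 kcal/mol counts as about the same. Over this saddle point the calculation gives a barrier of 6.5 kcal/mol in the gas phase.

In acetonitrile the conductor-like model lowers the barrier by 0.3 kcal/mol and SMD raises it by 0.1 kcal/mol: both count as about the same as in the gas phase. In toluene the conductor-like model lowers the barrier by 0.2 kcal/mol and SMD raises it by 0.2 kcal/mol: both count as about the same as in the gas phase. In the conductor-like model the barrier comes out about the same in acetonitrile and in toluene: 0.1 kcal/mol apart.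

The charges are IAO charges. The labelled atoms are C3 and C1 of the double bond in the right-hand partner and C6, N7 and S5 of the chain in the left-hand partner: C6-C3 and S5-C1 form between them, C6-N7 drops to a double bond and C3-C1 drops to a single bond. Signs aside, the labelled atoms bear 0.20 e more charge at the transition state than at the reactant end of the path. Of every 100 steps computed alike whose labelled atoms bear over 0.10 e more charge, signs aside, at the transition state, acetonitrile in the conductor-like model lowers the barrier in 62, leaves it about the same in 21 and raises it in 17: this step is one of the 21 with about the same barrier; in SMD acetonitrile leaves this step's barrier about the same.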